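What can be trusted before any calculation is the drawing: `CC(C)[c:2]1[cH:1][cH:11][cH:7][c:12]([O:10][CH2:5][CH:13]=[CH2:4])[cH:6]1>>CC(C)[C:2]1=[CH:1][CH:11]=[CH:7][C:12](=[O:10])[C@@H:6]1[CH2:4][CH:13]=[CH2:5]`. On the left, C12 of the benzene ring carries O10, and O10 carries the allyl chain C5, C13, C4. The ring carbon C6 stands next to C12 and bears a hydrogen; on its other side lies C2, which carries the isopropyl group. Which bonds must change? C6-C4 forms and O10-C5 breaks. C12-O10 rises to a double bond, C5-C13 rises to a double bond, and C13-C4 drops to a single bond. On the right, the six-membered ring is no longer a benzene ring, and C6 holds both a hydrogen and the allyl chain.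

As drawn, from left to right, this step is a Claisen-type [3,3]-sigmatropic rearrangement of an allyl vinyl or allyl aryl ether, sulfide or amine.

What has to be known before any barrier can be taken at its word? First, where the structures come from. The saddle point and the minima on both sides were optimised at B3LYP-D3(BJ)/def2-SVP, in the gas phase, and the saddle point has the chair shape. Every other level here is a single point on those structures. The open questions are plain: how high is the barrier at each level, and how far does each level stand from the level of the optimisation?

Unless the sentence names something else, read every energy as electronic energy at B3LYP-D3(BJ)/def2-SVP in the gas phase and every barrier as measured from the reactant at its lowest located minimum.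

How high is the saddle point, then? The calculation starts from a barrier that comes to 34.0 kcal/mol above the reactant at its lowest located minimum, in electronic energy at B3LYP-D3(BJ)/def2-SVP in the gas phase. What happens to that number with a change of basis set alone? Here the answer is a barrier that comes to 32.0 kcal/mol above the reactant at its lowest located minimum, in electronic energy at B3LYP-D3(BJ)/def2-TZVP//B3LYP-D3(BJ)/def2-SVP in the gas phase. And with a different functional and a different basis set? There stands a barrier that comes to 41.1 kcal/mol above the reactant at its lowest located minimum, in electronic energy at M06-2X/6-31G(d)//B3LYP-D3(BJ)/def2-SVP in the gas phase. The last check returns to the original basis set with another functional, and its answer is a barrier that comes to 41.6 kcal/mol above the reactant at its lowest located minimum, in electronic energy at ωB97X-D/def2-SVP//B3LYP-D3(BJ)/def2-SVP in the gas phase.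

Does the other end of the step need the same care? Between the two minima the calculation places a 9.6 kcal/mol reaction energy between the reactant and the product, each at its lowest located minimum, in electronic energy at B3LYP-D3(BJ)/def2-SVP in the gas phase. Next comes a 9.1 kcal/mol reaction energy between the reactant and the product, each at its lowest located minimum, in electronic energy at B3LYP-D3(BJ)/def2-TZVP//B3LYP-D3(BJ)/def2-SVP in the gas phase. Then there is an 11.1 kcal/mol reaction energy between the reactant and the product, each at its lowest located minimum, in electronic energy at M06-2X/6-31G(d)//B3LYP-D3(BJ)/def2-SVP in the gas phase. The remaining entry is an 8.3 kcal/mol reaction energy between the reactant and the product, each at its lowest located minimum, in electronic energy at ωB97X-D/def2-SVP//B3LYP-D3(BJ)/def2-SVP in the gas phase.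

How large, for the barrier, is each difference from the level of the optimisation? Going from B3LYP-D3(BJ)/def2-SVP to B3LYP-D3(BJ)/def2-TZVP//B3LYP-D3(BJ)/def2-SVP, in electronic energy in the gas phase, lowers the barrier, counted from the reactant at its lowest located minimum, by 2.0 kcal/mol. For the next level, going from B3LYP-D3(BJ)/def2-SVP to M06-2X/6-31G(d)//B3LYP-D3(BJ)/def2-SVP, in electronic energy in the gas phase, raises the barrier, counted from the reactant at its lowest located minimum, by 7.1 kcal/mol. Finally, going from B3LYP-D3(BJ)/def2-SVP to ωB97X-D/def2-SVP//B3LYP-D3(BJ)/def2-SVP, in electronic energy in the gas phase, raises the barrier, counted from the reactant at its lowest located minimum, by 7.6 kcal/mol.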